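Groups next to the metal come first, as you asked what this copper step costs; here a copper complex meets an aryl bromide: `CC1(C)CC2=NOC(=O)C2=C(c2cc[c:4]([Br:3])cc2)O1.[Cu:1]<-1([N:2]2CCCC2=O)<-[n]2c(-c3cccc[n]31)cccc2>>[Cu:1]<-1(<-[n]2c(cccc2)-c2cccc[n]12)([c:4]1ccc(C2OC(CC3C=2C(=O)ON=3)(C)C)cc1)([N:2]1CCCC1=O)[Br:3]`. In the starting complex Cu1 holds bipyridine and a deprotonated pyrrolidinone. N2 sits in the lactam ring, bonded to Cu1. On the other partner, C4 belongs to a benzene ring and holds Br3, and the para carbon of that ring holds an oxygen-containing ring fused to an isoxazolone. The step is the cleavage of an aryl-halogen bond at a neutral copper complex, an oxidative addition. In the drawing Cu1-C4 and Cu1-Br3 form, and C4-Br3 breaks. The origin of both energies and geometries is OrbMol v2, which is a neural network potential. The two molecules lie together as one complex at the start, and the aryl halide is not yet bound to Cu1 at the start, and its approach is part of the climb. The complex was taken as a singlet throughout.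

The forecaster had the structures, the type of step, the method and a remark on the start, and no number. The forecaster read Cu1 as an electron-rich centre, with the anionic lactam nitrogen pushing up the filled metal orbitals and helping electrons into the carbon-bromine antibonding orbital. It still judged the step costly, since the low-lying, contracted d shell of copper resists the trivalent state. The acceptor para to C4 was taken to trim the barrier by lowering that antibonding orbital and holding charge on the ring, and its remote place added no steric penalty at C4. It pictured the start as an associated pair, held by dispersion and stacking against the bipyridine, and counted that stabilisation against the barrier, while the polarised saddle point got no help from any surroundings. It placed the crowded product, with aryl, bromide, amidate and both bipyridine nitrogens on copper, uphill, as weak copper bonds only partly repaid the carbon-bromine bond. It reasoned that an uphill step implied a late saddle point shared among copper, carbon and bromine, with Cu1-C4 almost formed and C4-Br3 well stretched.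

OrbMol v2 approximates ωB97M-V/def2-TZVPD, and a small network taught at that level on similar steps corrected its electronic energies. The electronic energies hold no zero-point energy. The measure is gas-phase electronic energy, from the starting form. The climb ends at a saddle point 31.6 kcal/mol above the start. Only one starting arrangement and conformer of the partners was followed. On the barrier the forecaster gave 27.0 kcal/mol, which is 4.6 kcal/mol too low. The second minimum sits 25.6 kcal/mol above the first, which leaves an activation barrier of 6.0 kcal/mol for the way back. The guess for the end minus the start, 7.0 kcal/mol, proved 18.6 kcal/mol too low.

Now for the geometry. C4-Br3 is 2.28 Å in the transition state, against 1.90 Å in the reactant form and 2.90 Å in the product form. The guess for C4-Br3 at the saddle point, 2.20 Å, ended up 0.08 Å too short. Cu1-C4 goes from 1.96 Å in the transition state to 1.89 Å in the product form. The guess for Cu1-C4 in the transition structure, 1.99 Å, turned out 0.03 Å too long. At the transition state Cu1-Br3 is 2.35 Å, in the product form 2.30 Å, and Cu1-N2 runs from 1.95 Å in the transition state to 1.89 Å in the product form. Around the metal, the angle C4-Cu1-Br3 is 63° in the transition structure and 87° in the product form, and the angle N2-Cu1-C4 is 95° at the saddle point and 84° in the product form. At the end of this step one nitrogen of the chelating ligand is held only loosely by copper.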